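`C/[CH:2]=[CH:7]/[CH:3]=[CH2:6].N#C/[CH:1]=[CH:5]\C#N`

Two cyano groups sit on the partner `N#C/[CH:1]=[CH:5]\C#N`, one on C1 and one on C5, the two carbons of its double bond. The other partner is a chain of four carbons, C2, C7, C3 and C6, drawn with double bonds at C2-C7 and C3-C6 and with a methylene end at C6. The new bonds C2-C5 and C6-C1 close a ring of six atoms, and C3-C7 rises to a double bond, while C2-C7, C3-C6 and C1-C5 drop to single bonds. The one change sits directly on C2, an atom that takes on a new bond: the methyl member is `[CH2:6]=[CH:3]/[CH:7]=[CH:2]/C`, the nitro member `C=C/C=C/[N+](=O)[O-]`.

What should a group on C2 do to the barrier? The forecaster reasoned that the cyano groups would make the two-carbon partner the acceptor and that the chain would act as the donor. A methyl group on C2 should raise the donor ability of the chain. A nitro group on C2 should pull electron density out of the chain, and the two acceptors would then be poorly matched. The forecaster concluded that the methyl member would have the lower barrier by a clear margin.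

For the calculation, energies are given in electronic energy at ωB97M-V/def2-TZVP//B3LYP-D3(BJ)/def2-SVP in the gas phase, unless something else is named, and a barrier is counted from the separated molecules. The members are compared by their exo transition states, and the endo ones are left out. The blind forecast that the methyl member would have the lower barrier holds: the barrier in electronic energy above the separated molecules at ωB97M-V/def2-TZVP//B3LYP-D3(BJ)/def2-SVP in the gas phase for the nitro member, 21.3 kcal/mol, is higher than that for the methyl member, 16.0 kcal/mol. As to the size of the gap, the blind forecast of 5.0 kcal/mol for the gap by which the methyl member would lie below the other, both barriers taken in electronic energy above the separated molecules at ωB97M-V/def2-TZVP//B3LYP-D3(BJ)/def2-SVP in the gas phase, came out 0.3 kcal/mol too small, which counts as a hit.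

In the calculation, the barrier in electronic energy above the separated molecules at ωB97M-V/def2-TZVP//B3LYP-D3(BJ)/def2-SVP in the gas phase of the nitro member lies 5.3 kcal/mol above that of the methyl member.

What do the two transition states look like? The bond to ask about at the outset is C2-C5, which forms at the atom that bears the group. C2-C5 at the transition state of the nitro member, 2.28 Å, is shorter than that bond at the transition state of the methyl member, 2.34 Å. At the methylene end of the chain, C6-C1 at the transition state of the nitro member, 2.22 Å, is longer than that bond at the transition state of the methyl member, 2.17 Å.

How do the two new bonds compare within each member? In the methyl member, C6-C1 at the transition state of the methyl member, 2.17 Å, is shorter than C2-C5, 2.34 Å. In the nitro member, C6-C1 at the transition state of the nitro member, 2.22 Å, is shorter than C2-C5, 2.28 Å.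

How far has each bond come? The bond orders are of Wiberg's kind, in the IAO basis, at B3LYP-D3(BJ)/def2-SVP. The two members are about the same in the share of its change in bond order that C6-C1 has made and the share of its change in bond order that C2-C5 has made, all at the transition state. At the transition state of the nitro member, C6-C1 and C2-C5 are about equally far along. Along the path as a whole, the transition state is early in both members.

Where does the step end? The reaction energy in electronic energy between the separate, relaxed molecules of the two sides at ωB97M-V/def2-TZVP//B3LYP-D3(BJ)/def2-SVP in the gas phase for the nitro member, -46.7 kcal/mol, is higher than that for the methyl member, -48.5 kcal/mol.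

Does the C2-C5 distance at the transition state go along with the barrier in this pair?

In this pair the lower barrier in electronic energy above the separated molecules at ωB97M-V/def2-TZVP//B3LYP-D3(BJ)/def2-SVP in the gas phase goes with the longer C2-C5 distance at the transition state.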